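`C[C@@H:6]([OH:8])[CH2:1][CH:5]=[O:4]`

Start with the groups on the drawing: C6 carries a methyl group, one hydrogen and the hydroxyl oxygen O8, which bears H8, and beside C6 stands the methylene carbon C1, whose other neighbour is the aldehyde carbon C5, joined to O4 by a double bond: `C[C@@H:6]([OH:8])[CH2:1][CH:5]=[O:4]>>C[CH:6]=[O:8].[OH:4][CH:5]=[CH2:1]`. The class of this step gathers steps that start from one molecule, drawn from two public data sets and recomputed at one level, in each of which, as here, a hydrogen-oxygen bond forms, a carbon-carbon bond breaks, a hydrogen-oxygen bond breaks, a carbon-carbon single bond becomes a double bond, a carbon-oxygen single bond becomes a double bond and a carbon-oxygen double bond becomes a single bond. In the steps of one class the same bonds change and the same ones share an atom; the members have at most 10 non-hydrogen atoms. The starting material, `C[C@@H:6]([OH:8])[CH2:1][CH:5]=[O:4]`, is an open four-carbon aldehyde with a secondary alcohol at the third carbon, counted from the carbonyl end. C6 is its one stereocentre, with four different groups: methyl, hydrogen, O8 and C1. C5 carries one hydrogen, and C1 carries two. H8 is the one hydrogen on oxygen in the molecule. The O8-H8 bond breaks and the O4-H8 bond forms. C6-C1 breaks, and this splits the chain into two fragments of two carbons each. At the saddle point the six reacting atoms H8, O8, C6, C1, C5 and O4 form a ring. C6-O8 rises to a double bond, which gives acetaldehyde, `C[CH:6]=[O:8]`, where C6 bears the methyl group and its hydrogen. C1-C5 rises to a double bond and C5-O4 drops to a single bond, which gives vinyl alcohol, `[CH2:1]=[CH:5][OH:4]`, where O4 bears the former H8 and C1 is a methylene end. Measured from the minimum at the reactant end of the path, the two barriers share one level, B3LYP-D3(BJ)/def2-SVP, which also gave geometries and harmonic frequencies; the gas counts as ideal, 1 atm, 298.15 K; in this class one molecule passes through the saddle point. A free energy of activation holds more than the electronic barrier: the changes in zero-point energy and thermal enthalpy, and the entropy change times minus the temperature. A correction of -3.6 kcal/mol leads from this step's barrier of 32.6 kcal/mol in electronic energy to 29.0 kcal/mol in free energy. -3.6 kcal/mol is the median correction over 31 of the class's steps, and -4.3 kcal/mol to -1.4 kcal/mol holds four in five of them; the step told here lies inside that range. For a further step of the class: its electronic barrier less 3.6 kcal/mol, margin 2.2 kcal/mol: enough in at least four of five counted steps. On this step the rule predicts 29.0 kcal/mol, the calculation finds 29.0 kcal/mol, 0.0 kcal/mol away, inside the margin.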